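As drawn, the dipole `Fc1cccc([C:5]#[N+:8][O-:1])c1` carries a meta-fluorophenyl ring on C5, which is joined through N8 to the terminal oxygen O1. The alkene `C[C:2](C)=[CH2:9]` bears two methyl groups on C2, and its other end, C9, is an unsubstituted methylene carbon. In the product `C[C:2]1(C)[O:1][N:8]=[C:5](c2cccc(F)c2)[CH2:9]1` two bonds are new. C5-C9 forms and O1-C2 forms, so a ring of five atoms closes. C5-N8 drops to a double bond, and C9-C2 drops to a single bond. No bond breaks.

From these structures the forecaster reasoned that two pi bonds are traded for two sigma bonds, and it reasoned that such an addition should release a great deal of energy. It expected loss of conjugation between the aryl group and the linear dipole to offset a part of that release. For the barrier, the forecaster thought that the methyl groups on C2 would raise the occupied pi orbital of the alkene and help the addition somewhat. The forecaster judged that an alkene lacking a heteroatom substituent should still leave a moderate climb. It expected the aryl group to stabilise the transition state through conjugation.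

At the saddle point the reacting atoms form a ring of five atoms. Its height needs a convention: barriers are counted from the separated molecules; unless something else is named they are given in electronic energy, in the gas phase, at ωB97M-V/def2-TZVP//B3LYP-D3(BJ)/def2-SVP. On that footing the calculation gives a 12.8 kcal/mol barrier in electronic energy above the separated molecules at ωB97M-V/def2-TZVP//B3LYP-D3(BJ)/def2-SVP in the gas phase. As to this height, the blind forecast of 10.5 kcal/mol for the barrier in electronic energy above the separated molecules at ωB97M-V/def2-TZVP//B3LYP-D3(BJ)/def2-SVP in the gas phase was 2.3 kcal/mol too low. The step ends with a reaction energy in electronic energy between the separate, relaxed molecules of the two sides at ωB97M-V/def2-TZVP//B3LYP-D3(BJ)/def2-SVP in the gas phase that comes to -53.1 kcal/mol. The blind forecast of -49.0 kcal/mol for the reaction energy in electronic energy between the separate, relaxed molecules of the two sides at ωB97M-V/def2-TZVP//B3LYP-D3(BJ)/def2-SVP in the gas phase was 4.1 kcal/mol too high.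

The same saddle point can be quoted in other kinds of energy. For the vibrational ground level, going from electronic energy to electronic energy with zero-point energy at B3LYP-D3(BJ)/def2-SVP in the gas phase moves the barrier, counted from the separated molecules, by 0.7 kcal/mol, which counts as about the same. The enthalpy of activation is the difference in heat content between the saddle point and its reference, thermal terms included. Here going from electronic energy to enthalpy at B3LYP-D3(BJ)/def2-SVP in the gas phase moves the barrier, counted from the separated molecules, by 0.4 kcal/mol, which counts as about the same. The free energy is another matter: going from electronic energy to free energy (harmonic, 1 atm) at B3LYP-D3(BJ)/def2-SVP in the gas phase raises the barrier, counted from the separated molecules, by 12.6 kcal/mol. With the low modes treated after Grimme, going from electronic energy to free energy (low modes after Grimme, 1 atm) at B3LYP-D3(BJ)/def2-SVP in the gas phase raises the barrier, counted from the separated molecules, by 13.3 kcal/mol. The standard state is the remaining choice, and the harmonic value then reads as a 23.5 kcal/mol barrier in free energy (harmonic, 1 M) above the separated molecules at ωB97M-V/def2-TZVP//B3LYP-D3(BJ)/def2-SVP in the gas phase.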